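`[CH:2]#[N+:4][O-:1].CC[C:8](C)=[CH2:5]>>CC[C@@:8]1(C)[O:1][N:4]=[CH:2][CH2:5]1`

`Cl[C:2]#[N+:4][O-:1].CC[C:8](C)=[CH2:5]>>CC[C@:8]1(C)[O:1][N:4]=[C:2](Cl)[CH2:5]1`

The two reactions drawn here belong to one class: read from left to right, each is a 1,3-dipolar cycloaddition of a nitrile oxide to an alkene.

The single change between the two structures is the group on C2 of the nitrile oxide: a hydrogen atom in the hydrogen member, a chlorine atom in the chloro member. C2 is the carbon end of the nitrile oxide, triple-bonded to N4, and N4 carries O1; N4 bears the formal positive charge and O1 the formal negative one. The partner in both members is one alkene: its terminal methylene carbon C5 is double-bonded to C8, and C8 carries a methyl and an ethyl group. Two bonds form, C2-C5 and O1-C8, and no bond is drawn as breaking. C2-N4 drops to a double bond and C5-C8 drops to a single bond. The changed group sits directly on a reacting atom, one that forms a new bond. Each product is an isoxazoline, a ring of five atoms, O1, N4, C2, C5 and C8, with the hydrogen or chlorine still on C2 and the methyl and ethyl groups on C8.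

A barrier means, for both members, the height above the separated molecules; the barriers are given in electronic energy, in the gas phase; one set of geometries, from B3LYP-D3(BJ)/def2-SVP, serves both levels; gaps of 1.0 kcal/mol or less are left uncalled. The hydrogen member comes to a barrier of 16.5 kcal/mol at M06-2X/def2-TZVP, the chloro member to one of 11.4 kcal/mol: the chloro member has the lower barrier, by 5.1 kcal/mol. The hydrogen member's barrier stands at 14.3 kcal/mol and the chloro member's at 8.6 kcal/mol at ωB97M-V/def2-TZVP: the chloro member has the lower barrier, by 5.7 kcal/mol. The barriers move by -2.2 kcal/mol for the hydrogen member and by -2.8 kcal/mol for the chloro member between M06-2X/def2-TZVP and ωB97M-V/def2-TZVP; the gap, the chloro member's barrier less the hydrogen member's, goes from -5.1 kcal/mol to -5.7 kcal/mol: a move of 0.6 kcal/mol. For the 865 pairs counted in this class, which 961 reactions make up, the sizes of the moves have these medians: 3.1 kcal/mol for a barrier, 0.2 kcal/mol for a gap; for eight of ten gaps the move is 0.6 kcal/mol or less; of the 479 pairs whose gap is called at M06-2X/def2-TZVP, the order at ωB97M-V/def2-TZVP is the same in 462, the reverse in none and too close to call in 17; the count takes in this pair too. If a further pair of this class is in question, carry the gap over from M06-2X/def2-TZVP to ωB97M-V/def2-TZVP unchanged and allow 0.6 kcal/mol, which covers eight cases of ten; a single barrier is another matter: its median move, 3.1 kcal/mol, is at least twice the gap's, 0.2 kcal/mol; these numbers are on the change of level alone, not on how true either level is. With 0.6 kcal/mol, the move of this pair's gap lies within the allowance of 0.6 kcal/mol; the chloro member has the lower barrier at M06-2X/def2-TZVP and at ωB97M-V/def2-TZVP alike: the order holds.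

How often such an estimate holds was counted on some computed cases of the class; for further cases it may hold less often.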